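Read the groups at the reacting atoms straight off the drawing: `C[c:1]1[n:5][cH:8][cH:6][n:4][n:7]1.CN(C)/[CH:3]=[CH:11]/C=O>>CN(C)[C@@H:3]1[C@H:6]2[CH:8]=[N:5][C@:1](C)([N:7]=[N:4]2)[C@H:11]1C=O`. The step drawn here, read from left to right, is a Diels-Alder reaction of an azine with an alkene.

What sits on the four carbons that take up new bonds? On the azine, C1 carries a methyl group and stands between N5 and N7, while C6 carries one hydrogen and stands between N4 and C8. On the alkene, C3 carries a dimethylamino group and one hydrogen, C11 carries an aldehyde group and one hydrogen, and those two groups lie trans across C11-C3 as drawn. And the azine as a whole? It is a six-membered ring of three nitrogens and three carbons, with N4 and N7 as its adjacent pair.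

Which bonds change? C1-C11 and C6-C3 form, and no bond breaks outright. C11-C3 drops to a single bond. In the former azine ring, C1-N7, N4-C6, C1-N5 and C8-C6 drop to single bonds, while N7-N4 and N5-C8 each rise to a double bond. What stands on the right? One bicyclic molecule, with C1 and C6 as bridgeheads, joined by three bridges of two atoms each: N7-N4, N5-C8 and C11-C3. Its drawing defines the configuration at C1, C3, C6 and C11.

A reaction energy is the difference between the separate, relaxed molecules of the two sides; electronic energies in the gas phase are used throughout; both levels are run on one set of geometries, from B3LYP-D3(BJ)/def2-SVP. The reaction energy of this step is 4.1 kcal/mol at B3LYP-D3(BJ)/def2-SVP, 9.7 kcal/mol at B3LYP-D3(BJ)/def2-TZVP; that is a shift of +5.6 kcal/mol. In this class, with 586 steps counted, the median shift is +6.0 kcal/mol and eight of ten fall between +5.1 kcal/mol and +7.5 kcal/mol; this step is among those counted and lies inside that span. Given a further step of the class, the estimate of the reaction energy at B3LYP-D3(BJ)/def2-TZVP is the value at B3LYP-D3(BJ)/def2-SVP plus 6.0 kcal/mol, allowing 1.5 kcal/mol, as far as that span reaches from the median; that margin is on the change of level alone. On this step: 4.1 kcal/mol plus 6.0 kcal/mol gives 10.1 kcal/mol; at B3LYP-D3(BJ)/def2-TZVP the calculation gives 9.7 kcal/mol; the difference, 0.4 kcal/mol, is inside the margin. This step's reaction energy is better taken from ωB97M-V/def2-TZVP, which on the same geometries gives -2.6 kcal/mol. In electronic energy the step is therefore downhill, not uphill.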